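`C=[CH:7][C:8](N)=O.C/[CH:5]=[CH:1]\N`

The ring in which the bonds change holds four atoms at the saddle point, C1, C5, C8 and C7, of the reaction `C=[CH:7][C:8](N)=O.C/[CH:5]=[CH:1]\N>>C=[CH:7][C@H:1](N)[C@H:5](C)[C:8](N)=O`. The steps of one class all share one pattern of changing bonds between the same elements; in this step two carbon-carbon bonds form, a carbon-carbon bond breaks and a carbon-carbon double bond becomes a single bond; the members are steps that start from two molecules, taken from a public data set and computed anew. The sorting looks at the changing bonds and at which of them share an atom, at nothing beyond in the molecules; the members hold up to 10 non-hydrogen atoms.

What does each molecule bring to those atoms? One molecule is acrylamide: a terminal methylene group is double-bonded to C7, and C7, with one hydrogen, is bonded to the carbonyl carbon C8, which also bears the amide nitrogen with its two hydrogens. The other is an enamine with the double bond C1-C5. C1 bears an amino group and one hydrogen, C5 a methyl group and one hydrogen, and the amino and methyl groups are drawn on the same side of that double bond.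

Which bonds change, and between which atoms? C1-C7 forms, joining the amino-bearing carbon to the vinyl carbon of acrylamide. C5-C8 forms, joining the methyl-bearing carbon to the carbonyl carbon. C8-C7 breaks, which parts the amide carbon from the vinyl group. C1-C5 drops to a single bond.

What is new in the product? C1 now bears the vinyl group through C7 beside its amino group and hydrogen, and C5 bears the amide group through C8 beside its methyl group and hydrogen. Both are stereocentres, each drawn with a defined configuration.

Both barriers count from the separated molecules, at B3LYP-D3(BJ)/def2-SVP, with geometries and harmonic frequencies of that level, as ideal gases at 298.15 K and 1 atm each; in this class two molecules meet at the saddle point. To reach a free energy of activation the electronic barrier is corrected for zero-point energy, for thermal enthalpy and, through minus the temperature times its change, for entropy. This step's barrier: 61.6 kcal/mol in electronic energy, 76.7 kcal/mol in free energy; the correction is +15.1 kcal/mol. Two molecules become one unit at the saddle point, so free motion turns into vibration: the entropy term alone comes to +15.1 kcal/mol.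

Counted over 186 of the class's steps, the correction has a median of +13.8 kcal/mol; the middle four fifths reach from +12.2 kcal/mol to +15.2 kcal/mol; the step told here lies inside that range. On a further step of the class add 13.8 kcal/mol to the electronic barrier and keep a margin of 1.6 kcal/mol: that held in at least four of five counted steps. On this step the rule predicts 75.4 kcal/mol, the calculation finds 76.7 kcal/mol, 1.3 kcal/mol away, inside the margin.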